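In `c1ccc(-[c:9]2nc[cH:7][n:4][n:5]2)cc1` the six-membered ring holds three nitrogen atoms: C9 carries the phenyl group and is bonded to N5, C7 carries a hydrogen and is bonded to N4, and N4 and N5 are bonded to each other. In `C[C:2]#[C:3]Br` the methyl group sits on C2 and the bromine on C3. The step as drawn is `c1ccc(-[c:9]2nc[cH:7][n:4][n:5]2)cc1.C[C:2]#[C:3]Br>>C[c:2]1[c:9](-c2ccccc2)nc[cH:7][c:3]1Br.[N:4]#[N:5]`. Two bonds form, C9-C2 and C7-C3, and two break, C9-N5 and N4-C7. N4 and N5 leave as a molecule of dinitrogen, and the new six-membered ring has one nitrogen atom, with the phenyl group on C9, the methyl group on the neighbouring C2 and the bromine on C3, which is now bonded to C7. The step drawn here, read from left to right, is a Diels-Alder reaction of a triazine or pyridazine with an alkyne in which dinitrogen leaves in the same kinetic step. From the saddle point the path followed at this level leads down to the aromatic ring and N2 and passes the bicyclic adduct's geometry without stopping at a minimum.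

The saddle point and the minima on both sides were optimised at B3LYP-D3(BJ)/def2-SVP, and every other level named here is a single point on those geometries. How high is the barrier at each level? How far does the number differ from level to level? And what is the reaction energy at each?

Unless something else is named, an energy here is an electronic energy at B3LYP-D3(BJ)/def2-SVP in the gas phase, and a barrier is counted from the separated molecules. The first comparison keeps the basis set of the geometry's own level: in electronic energy in the gas phase, the change from B3LYP-D3(BJ)/def2-SVP to B3LYP/def2-SVP//B3LYP-D3(BJ)/def2-SVP raises the barrier, counted from the separated molecules, by 11.8 kcal/mol. The next level exchanges the basis set alone: in electronic energy in the gas phase, the change from B3LYP-D3(BJ)/def2-SVP to B3LYP-D3(BJ)/6-31G(d)//B3LYP-D3(BJ)/def2-SVP lowers the barrier, counted from the separated molecules, by 1.5 kcal/mol. On that same basis set, another functional comes in: in electronic energy in the gas phase, the change from B3LYP-D3(BJ)/def2-SVP to M06-2X/6-31G(d)//B3LYP-D3(BJ)/def2-SVP raises the barrier, counted from the separated molecules, by 2.5 kcal/mol. A further functional returns to the basis set of the geometry's own level: in electronic energy in the gas phase, the change from B3LYP-D3(BJ)/def2-SVP to PBE0-D3(BJ)/def2-SVP//B3LYP-D3(BJ)/def2-SVP lowers the barrier, counted from the separated molecules, by 1.9 kcal/mol. The last level differs in functional and in basis set: in electronic energy in the gas phase, the change from B3LYP-D3(BJ)/def2-SVP to ωB97X-D/def2-TZVP//B3LYP-D3(BJ)/def2-SVP raises the barrier, counted from the separated molecules, by 7.4 kcal/mol.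

Now the barriers themselves. Level by level, the barrier in electronic energy above the separated molecules in the gas phase, always with the saddle point and the minima on both sides as optimised at B3LYP-D3(BJ)/def2-SVP, comes to 19.8 kcal/mol at B3LYP-D3(BJ)/def2-SVP, 31.6 kcal/mol at B3LYP/def2-SVP, 18.3 kcal/mol at B3LYP-D3(BJ)/6-31G(d), 22.3 kcal/mol at M06-2X/6-31G(d), 17.9 kcal/mol at PBE0-D3(BJ)/def2-SVP and 27.2 kcal/mol at ωB97X-D/def2-TZVP.

Now the reaction energy, from the separate molecules on the left to the pyridine ring and dinitrogen on the right. The geometry's own level gives a reaction energy of -96.4 kcal/mol in electronic energy between the separate, relaxed molecules of the two sides at B3LYP-D3(BJ)/def2-SVP in the gas phase. Next in the same order stands a reaction energy of -90.4 kcal/mol in electronic energy between the separate, relaxed molecules of the two sides at B3LYP/def2-SVP//B3LYP-D3(BJ)/def2-SVP in the gas phase. Then come a reaction energy of -98.1 kcal/mol in electronic energy between the separate, relaxed molecules of the two sides at B3LYP-D3(BJ)/6-31G(d)//B3LYP-D3(BJ)/def2-SVP in the gas phase and a reaction energy of -99.9 kcal/mol in electronic energy between the separate, relaxed molecules of the two sides at M06-2X/6-31G(d)//B3LYP-D3(BJ)/def2-SVP in the gas phase. The remaining two levels give a reaction energy of -97.2 kcal/mol in electronic energy between the separate, relaxed molecules of the two sides at PBE0-D3(BJ)/def2-SVP//B3LYP-D3(BJ)/def2-SVP in the gas phase and a reaction energy of -98.9 kcal/mol in electronic energy between the separate, relaxed molecules of the two sides at ωB97X-D/def2-TZVP//B3LYP-D3(BJ)/def2-SVP in the gas phase.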